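The bonds to be made and broken are read from the reaction as drawn, `c1ccc(/[CH:1]=[CH:4]/[CH:9]=[CH:5]\[CH:8]=[CH2:7])cc1>>c1ccc([C@@H:1]2[CH2:7][CH:8]=[CH:5][CH:9]=[CH:4]2)cc1`. As drawn, from left to right, this step is a 6 pi electrocyclic ring closure. One bond forms, C7-C1, and none breaks; every other change is a change of bond order along the chain. The reactant `[CH2:7]=[CH:8]/[CH:5]=[CH:9]\[CH:4]=[CH:1]\c1ccccc1` is an open chain of six carbons, running C1, C4, C9, C5, C8, C7, in which three double bonds alternate with two single bonds. C4-C1, C5-C9 and C7-C8 are drawn double; C9-C4 and C8-C5 are drawn single. The chain has a single substituent, a phenyl group on C1, which also carries one hydrogen. At the far end, C7 is a methylene end with two hydrogens, and C4, C9, C5 and C8 each carry one hydrogen. C4-C1 is drawn trans, with the phenyl group and C9 on opposite sides. C5-C9 is drawn cis, with C4 and C8 on the same side. The carbons of the phenyl group carry no labels, and none of their bonds is on the list of changes. C7-C1 forms between the two chain ends. C4-C1, C5-C9 and C7-C8 each drop to a single bond, and C9-C4 and C8-C5 each rise to a double bond. What is new in the product is a six-membered ring, a cyclohexadiene. C1 now bears the phenyl group, a hydrogen, C4 and C7, and is a stereocentre, drawn as one enantiomer. C7 now bears two hydrogens, C1 and C8. Geometries from B3LYP-D3(BJ)/def2-SVP; on them electronic energies in the gas phase, barriers from the reactant at its lowest located minimum. From B3LYP-D3(BJ)/def2-SVP to ωB97M-V/def2-TZVP this step's barrier goes from 28.2 kcal/mol to 29.4 kcal/mol: by +1.2 kcal/mol. Over 171 steps of the class, computed alike, that change has a median of +1.8 kcal/mol; its middle eight tenths run from +1.0 kcal/mol to +3.1 kcal/mol: this step lies inside that span. Add the class's median to a barrier at B3LYP-D3(BJ)/def2-SVP: in eight of ten or more of these steps the sum lay within 1.3 kcal/mol of the barrier at ωB97M-V/def2-TZVP; on a next step of the class allow for as much. Held against this step: the sum, 30.0 kcal/mol, lies 0.6 kcal/mol from the barrier at ωB97M-V/def2-TZVP, 29.4 kcal/mol: inside the allowance.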